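Beside the atoms that react stand a methyl ester group and a nitro group: `COC(=O)[C:4]1=[CH:9][C@H:2]2[C@@H]([N+](=O)[O-])C[C@@H:8]1[O:5][C:3]2=O>>COC(=O)[C:4]1=[CH:8]C[C@H]([N+](=O)[O-])[CH:2]=[CH:9]1.O=[C:3]=[O:5]`. As drawn, from left to right, this step is a retro-Diels-Alder loss of carbon dioxide from the bicyclic adduct of a 2-pyrone and an alkene.

The reactant `COC(=O)[C:4]1=[CH:9][C@@H:2]2[C:3](=O)[O:5][C@H:8]1C[C@@H]2[N+](=O)[O-]` is a bicyclic lactone: a six-membered carbon ring has a two-atom lactone bridge across it. At one end of that bridge stands C2, which carries a hydrogen and is bonded to the carbonyl carbon C3, to the alkene carbon C9 and to the ring carbon that bears the nitro group. At the other end stands C8, which carries a hydrogen and is bonded to the bridge oxygen O5, to C4 and to a ring methylene group. C4 bears the methyl ester group and is double-bonded to C9, which carries a hydrogen. C3 holds a carbonyl oxygen and is joined to O5.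

Two molecules stand on the product side. One is `COC(=O)C1=CC[C@H]([N+](=O)[O-])C=C1`, a six-membered carbon ring with two carbon-carbon double bonds, and it bears the ester and nitro groups. The other is carbon dioxide, `O=[C:3]=[O:5]`, made up of C3, O5 and the former carbonyl oxygen of the lactone.

C2-C3 breaks, and C8-O5 breaks. C2-C9 rises to a double bond, and C4-C8 rises to a double bond. C9-C4 drops to a single bond. O5-C3 rises to a double bond.

The geometries come from B3LYP-D3(BJ)/def2-SVP and stay the same at both levels; by reaction energy is meant the difference between the separate, relaxed molecules of the two sides; electronic energies in the gas phase are used throughout. From B3LYP-D3(BJ)/def2-SVP to B3LYP-D3(BJ)/def2-TZVP this step's reaction energy goes from -4.7 kcal/mol to -10.9 kcal/mol, a shift of -6.2 kcal/mol. Over 384 counted steps of this class, shifts run from -7.5 kcal/mol to -6.2 kcal/mol in eight cases of ten, with a median of -6.7 kcal/mol; among those counted, this step lies at the upper end of that span. With a further step of this class in hand, the reaction energy at B3LYP-D3(BJ)/def2-TZVP is estimated as the one at B3LYP-D3(BJ)/def2-SVP less 6.7 kcal/mol; the margin is 0.8 kcal/mol (how far the span above reaches from its median); the margin is on the shift between the two levels alone, not on how accurate either level is. For this step the rule yields -4.7 kcal/mol less 6.7 kcal/mol, that is -11.4 kcal/mol; the calculation at B3LYP-D3(BJ)/def2-TZVP has -10.9 kcal/mol, a gap of 0.5 kcal/mol, inside the margin.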